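`[OH:9][CH3:3].C=[C:6](C)[O:7]O`

Six atoms make up the ring in which the bonds change: C3, H3, C6, O7, H9 and O9, in that order around it. The reaction as drawn is `[OH:9][CH3:3].C=[C:6](C)[O:7]O>>[O:9]=[CH2:3].O[OH:7].C=[CH:6]C`. Two molecules bring these atoms. In `[CH3:3][OH:9]`, C3 carries O9 and H3, and O9 carries H9. In `C=[C:6](C)[O:7]O`, C6 carries O7, a methyl group and a methylene end joined by a double bond, and O7 is bonded to a second oxygen with its own hydrogen.

Reading round the ring gives the changes. H3 passes from C3 to C6, and H9 passes from O9 to O7. So two bonds form, H3-C6 and H9-O7, and three break, C3-H3, O9-H9 and C6-O7. C3-O9 rises to a double bond. The atoms C3 and O9 end up in `[CH2:3]=[O:9]`, C6 with the former H3 in `C=CC`, and O7 with the former H9 in `OO`.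

The drawing leaves several things open. Where on the path does the transition state lie, and how high does it stand? Do these bonds change in one go or one after the other? And how do O9-H9 and H9-O7 move relative to each other?

Following the ring along the path brings in numbers. Energies are given in electronic energy at B3LYP-D3(BJ)/def2-SVP in the gas phase, unless something else is named, and a barrier is counted from the complex of the two partners. By bond order is meant the Wiberg bond order in the IAO basis, by charge the IAO charge. Five distances tell the state of the ring: the two from H3 to C6 and from H9 to O7, where new bonds form, and the three bonds that break. 2% into the stretch of the path in which the bonds change, the electronic energy at B3LYP-D3(BJ)/def2-SVP in the gas phase stands at 25.0 kcal/mol above the complex of the two partners; H3-C6 is 1.87 Å long (bond order 0.05), H9-O7 is 1.69 Å long (0.09), C3-H3 is 1.10 Å long (0.90), O9-H9 is 0.96 Å long (0.79), C6-O7 is 1.52 Å long (0.93).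

Where, then, does the transition state lie? The transition state lies at 48% of the stretch of the path in which the bonds change, and judged by how far the bond changes have come, the transition state is central.

How high does it stand? The climb to this saddle point comes out as a 72.9 kcal/mol barrier in electronic energy above the complex of the two partners at B3LYP-D3(BJ)/def2-SVP in the gas phase. Beside it, the calculation gives an 83.3 kcal/mol barrier in electronic energy above the complex of the two partners at ωB97M-V/def2-TZVP//B3LYP-D3(BJ)/def2-SVP in the gas phase.

Do the bonds change in one go or one after the other? Along the path the bonds change in one stage. And H9, on its way from O9 to O7? Along the path O9-H9 and H9-O7 change together. In figures, O9-H9 reaches half of its change at 53% of the stretch of the path in which the bonds change, and H9-O7 reaches half of its change at 53% of that stretch.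

How do the bonds stand against each other at the transition state? Take the end of the ring where H3 moves and compare it with the end where H9 moves. At the transition state, C3-H3 is further along than O9-H9, and H3-C6 is further along than H9-O7 at the transition state. For H3 on its own, at the transition state, C3-H3 and H3-C6 are about equally far along. The carbon-oxygen bond that breaks in the ring has its own comparison: at the transition state, C6-O7 is further along than H9-O7.

Beyond the transition state, on which side does each hydrogen stand: H3 with C3 or with C6, H9 with O9 or with O7? 50% into the stretch of the path in which the bonds change, the electronic energy at B3LYP-D3(BJ)/def2-SVP in the gas phase stands at 72.7 kcal/mol above the complex of the two partners; H3-C6 is 1.25 Å long (bond order 0.57), H9-O7 is 1.34 Å long (0.33), C3-H3 is 1.41 Å long (0.36), O9-H9 is 1.11 Å long (0.53), C6-O7 is 1.92 Å long (0.41).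

The point at 50% of that stretch is not the path's end: its energy stands 61.8 kcal/mol above the minimum at the product end of the path. The reaction has a 10.9 kcal/mol reaction energy in electronic energy between the minima at the two ends of the path at B3LYP-D3(BJ)/def2-SVP in the gas phase.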